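What barrier does the step `COC(=O)C[C:1]1=[C:6](C(=O)OC)[C@H:5]2O[C@@H:8]1[CH:7]=[CH:2]2>>COC(=O)C[c:1]1[c:6](C(=O)OC)[cH:5]o[cH:8]1.[CH:2]#[CH:7]` carry in two kinds of calculation, and what does it say for a next step of its class?

On the reacting atoms as drawn, C6 bears a methyl ester group and C1 a methylene group that carries a second methyl ester group, while C5, C8, C2 and C7 each bear one hydrogen. As drawn, from left to right, this step is a retro-Diels-Alder loss of an alkyne from a 7-oxanorbornadiene to a furan.

The reactant is bicyclic. Its six-membered carbon ring runs C1, C6, C5, C2, C7, C8, and one oxygen atom bridges C5 and C8. This bridge divides the skeleton into two five-membered rings that share the oxygen, one closed through C6 and C1, the other through C2 and C7. The reactant holds two carbon-carbon double bonds: C6-C1, which carries both ester-bearing substituents, and C7-C2, which carries hydrogens alone. C5 is bonded to the oxygen, C6 and C2; C8 is bonded to the oxygen, C1 and C7.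

Two bonds break, C5-C2 and C8-C7, and these are the two single bonds that tie the C7-C2 unit to the bridgehead carbons. No new bond forms between separate atoms. The new ring is the furan, made up of the oxygen, C5, C6, C1 and C8. In its Kekulé drawing, C5-C6 rises to a double bond, C1-C8 rises to a double bond, and C6-C1 drops to a single bond. C5 and C8 each keep their hydrogen, and the two ester-bearing substituents stay on C6 and C1. C2 and C7 leave as acetylene, with one hydrogen on each, and the C7-C2 double bond becomes a triple bond.

Gas phase, electronic energies, barriers from the reactant at its lowest located minimum; the geometries come from B3LYP-D3(BJ)/def2-SVP. The barrier of this step: 37.1 kcal/mol at B3LYP-D3(BJ)/def2-SVP; 36.1 kcal/mol at B3LYP-D3(BJ)/def2-TZVP; the move, -1.0 kcal/mol. Over 153 steps of the class, computed alike, that change has a median of -1.6 kcal/mol; its middle eight tenths run from -2.4 kcal/mol to -1.2 kcal/mol: this step lies over the upper end of that span. A next step of this class computed alike: its barrier at B3LYP-D3(BJ)/def2-SVP plus the class's median, give or take 0.8 kcal/mol, is what to expect at B3LYP-D3(BJ)/def2-TZVP: it held in eight of ten or more of these steps. Tried on this step: 35.5 kcal/mol expected, 36.1 kcal/mol found at B3LYP-D3(BJ)/def2-TZVP: off by 0.6 kcal/mol, inside the allowance.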